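`CC(C)/[CH:2]=[S+:5]/[O-:8].CN(C)C(=O)[CH:7]=[CH2:6]>>CC(C)[C@@H:2]1[S:5][O:8][CH2:6][C@H:7]1C(=O)N(C)C`

`CC(C)/[CH:2]=[S+:5]/[O-:8].Fc1cccc([CH:7]=[CH2:6])c1>>CC(C)[C@@H:2]1[S:5][O:8][CH2:6][C@H:7]1c1cccc(F)c1`

The two reactions drawn here belong to one class: read from left to right, each is a 1,3-dipolar cycloaddition of a sulfine (a thiocarbonyl oxide) to an alkene.

One group separates the two drawings: the substituent on C7 of the alkene. In the dimethylcarbamoyl member, C7 carries a carbonyl carbon that is bonded to a nitrogen with two methyl groups, which makes this alkene an acrylamide. In the 3-fluorophenyl member, C7 carries a benzene ring, which makes this alkene a styrene with a fluorine at the meta position of the ring. In both alkenes, C7 is a CH carbon double-bonded to C6, a methylene end.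

The sulfine is identical in the two reactions. C2 carries one hydrogen and an isopropyl group and is double-bonded to S5, which has a positive formal charge. S5 is bonded to O8, which has a negative formal charge.

In both reactions, two bonds form: C2-C7 and O8-C6. No bond breaks in the drawing. C2-S5 drops to a single bond, and so does C7-C6. The formal charges on S5 and O8 are gone in the products.

The changed group sits directly on C7, a reacting atom that takes part in the new bond C2-C7. Its fluorine, in the 3-fluorophenyl member, stands further off on the ring.

Each product is a saturated five-membered ring running C2, S5, O8, C6, C7, with sulfur and oxygen as neighbours. The isopropyl group stays on C2, and the varied group stays on C7.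

The numbers compared are electronic energies in the gas phase; which barrier is the lower is said only for gaps over 1.0 kcal/mol; the geometries come from B3LYP-D3(BJ)/def2-SVP for both levels; both members' barriers are counted from the separated molecules. Each member's transition state is the exo one; the endo paths are not compared here.

The barriers at B3LYP/def2-SVP are 17.4 kcal/mol for the dimethylcarbamoyl member and 18.1 kcal/mol for the 3-fluorophenyl member; with 0.7 kcal/mol between the two, the barriers are too close to call.

The dimethylcarbamoyl member's barrier stands at 5.6 kcal/mol and the 3-fluorophenyl member's at 7.4 kcal/mol at B3LYP-D3(BJ)/def2-SVP: the two lie 1.8 kcal/mol apart, and the dimethylcarbamoyl member has the lower barrier.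

With the change of level the dimethylcarbamoyl member's barrier moves by -11.8 kcal/mol and the 3-fluorophenyl member's by -10.7 kcal/mol; the gap between the two, counted as the 3-fluorophenyl member's barrier less the dimethylcarbamoyl member's, changes from +0.7 kcal/mol to +1.8 kcal/mol, by 1.1 kcal/mol.

Taking the counted pairs of the class together, 436 pairs of 356 reactions, the same change of level moves a barrier by 10.2 kcal/mol in the median and a pair's gap by 0.6 kcal/mol, sizes without sign; eight of ten gaps move by 1.1 kcal/mol or less; among the 280 pairs with a called gap at B3LYP/def2-SVP the order is the same at B3LYP-D3(BJ)/def2-SVP for 250, the other way round for none and too close to call for 30; this pair is among those counted.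

If a further pair of this class is in question, carry the gap over from B3LYP/def2-SVP to B3LYP-D3(BJ)/def2-SVP unchanged and allow 1.1 kcal/mol, which covers eight cases of ten; the barriers themselves move at least twice as far: 10.2 kcal/mol in the median against 0.6 kcal/mol; these numbers are on the change of level alone, not on how true either level is.

This pair's gap moves by 1.1 kcal/mol, within the 1.1 kcal/mol that eight of ten keep; too close to call at B3LYP/def2-SVP, the pair's order is called at B3LYP-D3(BJ)/def2-SVP: the dimethylcarbamoyl member has the lower barrier.

How often such an estimate holds was counted on some computed cases of the class; for further cases it may hold less often.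

A basis as small as def2-SVP describes oxidised sulfur poorly. On the same geometries the more reliable ωB97M-V/def2-TZVP gives barriers of 17.8 kcal/mol for the dimethylcarbamoyl member and 18.7 kcal/mol for the 3-fluorophenyl member.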